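`C[O:7][C:6]Cl.Clc1cccc([SiH3:2])c1`

Three bonds have to change on this board: C6-Si2 and C6-H2 form, and Si2-H2 breaks. Each of them joins two of the same three atoms, C6, Si2 and H2. Let us write the reaction out in full, with the reacting atoms labelled: `C[O:7][C:6]Cl.Clc1cccc([SiH3:2])c1>>C[O:7][C@@H:6](Cl)[SiH2:2]c1cccc(Cl)c1`.

Take the left-hand partner, `C[O:7][C:6]Cl`, on its own. C6 is the carbon we care about: as drawn it holds two neighbours, a chlorine and O7, and O7 in turn carries a methyl group. The other partner is `[SiH3:2]c1cccc(Cl)c1`. Its silicon, Si2, is bonded to a benzene ring that bears a chlorine in the meta position. Si2 also holds three hydrogens, and H2 is one of them. On the right-hand side stands `C[O:7][C@@H:6](Cl)[SiH2:2]c1cccc(Cl)c1`, where C6 has four neighbours: O7, the chlorine, Si2 and the former H2. Two hydrogens remain on Si2, and the silicon keeps its bond to the ring in both drawings. So H2 passes from Si2 to C6, and C6 takes on Si2 as a neighbour as well. The ring, its chlorine and the methyl group on O7 are drawn alike on both sides.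

As drawn, from left to right, this step is an insertion of a singlet carbene into the Si-H bond of a hydrosilane.

Two conventions go in the corner of the board, and then we walk along the path. The level is B3LYP-D3(BJ)/def2-SVP in the gas phase, the energies are given in electronic energy and a barrier is counted from the complex of the two partners, unless something else is named. By bond order is meant the Wiberg bond order in the IAO basis, by charge the IAO charge.

Our eyes go to C6, H2 and Si2, the three atoms at the centre of the change. 1% of the way along the stretch of the path in which the bonds change, the electronic energy at B3LYP-D3(BJ)/def2-SVP in the gas phase lies 9.4 kcal/mol above the complex of the two partners; C6-Si2 measures 3.22 Å (bond order 0.05), C6-H2 measures 2.10 Å (0.05), Si2-H2 measures 1.49 Å (0.90).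

We keep H2 in view as we walk on. Where does the transition state lie? 61% of the stretch of the path in which the bonds change lies before the transition state. How high does that point stand? The climb comes out as a barrier of 19.8 kcal/mol above the complex of the two partners, in electronic energy at B3LYP-D3(BJ)/def2-SVP in the gas phase. Next to it stands a barrier of 27.5 kcal/mol above the complex of the two partners, in electronic energy at ωB97M-V/def2-TZVP//B3LYP-D3(BJ)/def2-SVP in the gas phase. How far have the bond changes come there? Judged by how far the bond changes have come at the transition state, 66% on average (under 40% early, over 60% late), the transition state is late; the per cent of the stretch says where it lies on the way, which is another measure. The path runs in one stage.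

At that point we return to C6-Si2, C6-H2 and Si2-H2, the three bonds we opened with. 61% of the way along the stretch of the path in which the bonds change, the electronic energy at B3LYP-D3(BJ)/def2-SVP in the gas phase lies 19.8 kcal/mol above the complex of the two partners; C6-Si2 measures 2.82 Å (bond order 0.48), C6-H2 measures 1.21 Å (0.67), Si2-H2 measures 1.90 Å (0.27). From the point at 61% of that stretch the energy has 72.0 kcal/mol yet to fall to the minimum at the product end of the path. The calculation gives a reaction energy that comes to -52.2 kcal/mol between the minima at the two ends of the path, in electronic energy at B3LYP-D3(BJ)/def2-SVP in the gas phase.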